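Question: which bonds does this step change, between which atoms, and where does the step stand in its class?

In the reaction as drawn, `C[C:5]1=[CH:9][CH2:8][S:1](=O)(=O)[CH2:7][CH:2]=[C:6]1C1OCCO1>>C/[C:5]([CH:9]=[CH2:8])=[C:6](\C1OCCO1)[CH:2]=[CH2:7].O=[S:1]=O`, a methyl group sits on C5, and a dioxolane ring, attached through its carbon between the two oxygen atoms, sits on the neighbouring C6. As drawn, from left to right, this step is a cheletropic loss of sulfur dioxide from a 2,7-dihydrothiepine 1,1-dioxide to a hexa-1,3,5-triene whose middle double bond is cis along the chain. In the triene that forms, the chain runs cis through the middle double bond, so the two other groups on that bond, one of them a methyl group, stand cis to each other; whether the bond is labelled E or Z depends only on the priority ranks of its groups.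

The reactant is a ring of seven atoms: six carbons and one sulfur. S1 carries two oxygen atoms and is bonded to the two methylene carbons, C7 and C8. C7 is bonded to C2 and C8 to C9, and C2 and C9 each carry one hydrogen atom. Within the ring, C2 is double-bonded to C6 and C9 to C5, while C5 and C6 are joined by a single bond.

The product side holds two separate molecules. One is the open-chain triene `[CH2:8]=[CH:9]/[C:5](C)=[C:6](\[CH:2]=[CH2:7])C1OCCO1`, which contains no sulfur, and its carbon chain runs through C8, C9, C5, C6, C2 and C7 in that sequence. The other is sulfur dioxide, `O=[S:1]=O`, which consists of S1 and its two oxygen atoms.

Two bonds break: C8-S1 and C7-S1. The product side joins no pair of atoms that stood unbonded in the reactant. Along the chain, C8-C9 rises to a double bond, C5-C6 rises to a double bond and C2-C7 rises to a double bond. C9-C5 drops to a single bond, and C6-C2 drops to a single bond.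

Each reaction energy is taken between the separate, relaxed molecules of the two sides; the energies are electronic, in the gas phase; one set of geometries, optimised at B3LYP-D3(BJ)/def2-SVP, serves both levels. This step's reaction energy is 20.0 kcal/mol at B3LYP-D3(BJ)/def2-SVP and 27.0 kcal/mol at ωB97M-V/def2-TZVP: a shift of +7.0 kcal/mol. Over 137 counted steps of this class, the same change of level shifts the reaction energy by +7.2 kcal/mol in the median, by +5.3 kcal/mol to +8.6 kcal/mol in eight of ten; this step is among those counted and lies inside that span. For a further step of this class, the class's rule gives that step's reaction energy at ωB97M-V/def2-TZVP as the one at B3LYP-D3(BJ)/def2-SVP plus 7.2 kcal/mol, give or take 1.9 kcal/mol, that span's farthest reach from its median; the margin tells how well the one level can stand in for the other in this class, not how accurate either is. This step by the rule: 20.0 kcal/mol plus 7.2 kcal/mol comes to 27.2 kcal/mol; the value computed at ωB97M-V/def2-TZVP is 27.0 kcal/mol, a gap of 0.2 kcal/mol, inside the margin.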